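What can be settled from the drawing alone? The vinyl member is `C=C/[CH:8]=[N+:4](\C)[CH2-:9].C/[CH:6]=[CH:5]/CC#N>>C=C[C@H:8]1[N:4](C)[CH2:9][C@H:5](CC#N)[C@H:6]1C`. The group in question is the vinyl group on C8, an atom that forms a new bond. In the ethyl member, `[CH2-:9]/[N+:4](C)=[CH:8]/CC`, an ethyl group stands on C8 in its place. The partner `C/[CH:6]=[CH:5]/CC#N` is common to both and carries a methyl on C6 and a cyanomethyl on C5. Two bonds form, C8-C6 and C9-C5, and a ring of five atoms closes through N4.

What should the swap on C8 do to the barrier? The forecaster reasoned that conjugation with the vinyl group would stabilize the separated ylide. Forming C8-C6 should turn C8 tetrahedral and sever that conjugation. The forecaster argued that this energy would have to be paid back on the way to the transition state. An ethyl group was expected to cost little as the two bonds form. The forecaster concluded that the ethyl member would have the lower barrier, and it guessed at the size of the gap.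

The setting, unless another is named: electronic energy, ωB97M-V/def2-TZVP//B3LYP-D3(BJ)/def2-SVP, the gas phase, with a barrier measured from the separated molecules. The blind forecast that the ethyl member would have the lower barrier holds: the barrier in electronic energy above the separated molecules at ωB97M-V/def2-TZVP//B3LYP-D3(BJ)/def2-SVP in the gas phase for the ethyl member, -4.1 kcal/mol, is lower than that for the vinyl member, -0.2 kcal/mol. Concerning the gap, the blind forecast of 2.0 kcal/mol for the gap by which the ethyl member would lie below the other, both barriers taken in electronic energy above the separated molecules at ωB97M-V/def2-TZVP//B3LYP-D3(BJ)/def2-SVP in the gas phase, came out 1.9 kcal/mol too small, which counts as a hit. In the calculation, the barrier in electronic energy above the separated molecules at ωB97M-V/def2-TZVP//B3LYP-D3(BJ)/def2-SVP in the gas phase of the ethyl member lies 3.9 kcal/mol below that of the vinyl member. How far does this hang on the level used for the geometries? The barrier in electronic energy above the separated molecules at B3LYP-D3(BJ)/def2-SVP in the gas phase for the vinyl member, -2.8 kcal/mol, is higher than that for the ethyl member, -6.9 kcal/mol.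

What has to be known next is what the two transition states look like. Charges are IAO charges and bond orders are Wiberg bond orders in the IAO basis, at B3LYP-D3(BJ)/def2-SVP. How far have the forming bonds come? In the computed structures, the transition state is early in both members, and the mean share of their change in bond order that the two forming bonds have made at the transition state of the vinyl member, 29%, is larger than that at the transition state of the ethyl member, 18%. Does C8-C6, the bond at the changed carbon, stand apart from C9-C5? C9-C5 and C8-C6 are about equally far along at the transition state of the vinyl member, and C8-C6 and C9-C5 are about equally far along at the transition state of the ethyl member. How evenly do the bonds change overall? The synchronicity at the transition state of the vinyl member, 0.93, is smaller than that at the transition state of the ethyl member, 0.99.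

Where does the step end? The reaction energy in electronic energy between the separate, relaxed molecules of the two sides at ωB97M-V/def2-TZVP//B3LYP-D3(BJ)/def2-SVP in the gas phase for the vinyl member, -68.4 kcal/mol, is higher than that for the ethyl member, -77.9 kcal/mol.

And the charges on the reacting carbons? The two members are about the same in the charge on C8, the charge on C6 and the charge on C5, all at the transition state. At C9, the methylene end of the dipole, the charge on C9 at the transition state of the ethyl member, -0.33 e, is more negative than that at the transition state of the vinyl member, -0.27 e.

Does the charge on C9 go along with the barrier?

In this pair the lower barrier in electronic energy above the separated molecules at ωB97M-V/def2-TZVP//B3LYP-D3(BJ)/def2-SVP in the gas phase goes with the more negative charge on C9 at the transition state.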